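Groups first, from `C[O:1][CH2:3]/[C:5](N)=[C:7](/C)N>>C[O:1][C@@:7](C)(N)[C:5](N)=[CH2:3]`: a methoxy group hangs on the methylene carbon C3, C3 is bonded to the alkene carbon C5, C5 carries an amino group, and its double-bond partner C7 carries an amino group and a methyl group. In this step a carbon-oxygen bond forms, a carbon-oxygen bond breaks, a carbon-carbon single bond becomes a double bond and a carbon-carbon double bond becomes a single bond; the steps of its class, steps that start from one molecule, taken from two public data sets and computed anew, all share this pattern of bonds between the same elements. The class takes in which changing bonds share an atom and leaves out all else in a structure; in size the members go up to 10 non-hydrogen atoms. The reactant is a neutral open-chain molecule of eight non-hydrogen atoms: a methyl ether whose oxygen O1 is joined to C3, with the carbon-carbon double bond between two carbons that each hold a nitrogen. Mapping the labels, C7-O1 forms and C3-O1 breaks, and O1, with its methyl group, passes from one end of the chain of C3, C5 and C7 to the other. C5-C7 drops to a single bond and C3-C5 rises to a double bond. At the saddle point the reacting atoms O1, C3, C5 and C7 form a ring of four atoms. New in the product: C3 is a terminal methylene carbon double-bonded to C5, and C7 is a saturated stereocentre bearing the methoxy group, the amino group and the methyl group, with C5 as its fourth neighbour. On geometries from B3LYP-D3(BJ)/def2-SVP throughout: electronic energies in the gas phase, with barriers from the minimum at the reactant end of the path. At M06-2X/def2-TZVP this step's barrier is 63.3 kcal/mol, at ωB97M-V/def2-TZVP 59.5 kcal/mol: a move by -3.8 kcal/mol. Its class, 302 steps computed alike, has a median of -3.6 kcal/mol for that change, with eight of ten from -4.7 kcal/mol to -2.9 kcal/mol: this step lies inside that span. The barrier at ωB97M-V/def2-TZVP of a next step computed alike is estimated by its barrier at M06-2X/def2-TZVP with the class's median added, give or take 1.1 kcal/mol: it held in eight of ten or more of these steps. Left as it stands, this step's 63.3 kcal/mol at M06-2X/def2-TZVP lies 3.8 kcal/mol from its barrier at ωB97M-V/def2-TZVP; the class's median added gives a sum of 59.7 kcal/mol, 0.2 kcal/mol away: within the allowance. This step is itself among the 302 steps counted.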